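`CC(C)/[CH:6]=[S+:2]/[O-:4].CC/[CH:1]=[CH:9]\C>>CC[C@@H:1]1[C@H:6](C(C)C)[S:2][O:4][C@@H:9]1C`

`CC(C)/[CH:6]=[S+:2]/[O-:4].C/[CH:9]=[CH:1]\c1ccco1>>CC(C)[C@H:6]1[S:2][O:4][C@@H:9](C)[C@H:1]1c1ccco1`

As drawn, from left to right, either reaction is a 1,3-dipolar cycloaddition of a sulfine (a thiocarbonyl oxide) to an alkene.

The single change between the two structures is the group on C1: an ethyl group in the ethyl member, a 2-furyl group in the 2-furyl member. The 2-furyl group is a furan ring joined through the carbon next to its ring oxygen. In both members the dipole is the same sulfine, a carbon-sulfur-oxygen chain in which C6 bears an isopropyl group and a hydrogen, S2 carries the formal positive charge and O4 the formal negative charge. The partner is in each case a cis alkene with C1 and C9 as its double-bonded carbons; C9 bears a methyl group. Two new bonds arise in the same step in both members: C6-C1 forms and O4-C9 forms. C6-S2 drops to a single bond, and C1-C9 drops to a single bond. As drawn, no bond breaks. C1 gains a bond, so the changed group sits directly on a reacting atom. Each product is a saturated five-membered ring of C1, C6, S2, O4 and C9, free of formal charges, with the isopropyl group on C6, the methyl group on C9 and the ethyl or 2-furyl group on C1.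

Both media are asked on one set of geometries, optimised in the gas phase; every barrier below is an electronic energy at B3LYP-D3(BJ)/def2-SVP; both members' barriers are counted from the separated molecules; no lower barrier is named where the two lie within 1.0 kcal/mol.

For the ethyl member the barrier in the gas phase is 9.1 kcal/mol, for the 2-furyl member it is 6.9 kcal/mol: the two lie 2.2 kcal/mol apart, and the 2-furyl member has the lower barrier.

The ethyl member comes to a barrier of 10.1 kcal/mol in a conductor-like polarizable continuum model of toluene, the 2-furyl member to one of 8.5 kcal/mol; the 2-furyl member's is the lower by 1.6 kcal/mol.

The ethyl member's barrier moves by +1.0 kcal/mol from the gas phase to the conductor-like model of toluene, the 2-furyl member's by +1.6 kcal/mol; taken as the 2-furyl member's barrier less the ethyl member's, the gap is -2.2 kcal/mol in the gas phase and -1.6 kcal/mol in the conductor-like model of toluene, a move of 0.6 kcal/mol.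

Taking the counted pairs of the class together, 436 pairs of 356 reactions, a barrier's move has a median size of 1.2 kcal/mol, a gap's move one of 0.3 kcal/mol, and eight of ten gaps move by no more than 0.6 kcal/mol; counted over the 297 pairs whose gap is called in the gas phase: the same order in the conductor-like model of toluene in 272, the other order in none, too close to call in 25; this pair is one of those counted.

Turning to a further pair of the class, the gap in the gas phase stands for the gap in the conductor-like model of toluene, give or take 0.6 kcal/mol in eight cases of ten; a barrier by itself moves by 1.2 kcal/mol in the median, at least twice as far as a gap (0.3 kcal/mol); how true the continuum model is lies outside these numbers.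

This pair's own move of the gap, 0.6 kcal/mol, lies within the 0.6 kcal/mol of eight in ten; and the order stands: the lower barrier is the 2-furyl member's in the gas phase and in the conductor-like model of toluene.

How often such an estimate holds was counted on some computed cases of the class; for further cases it may hold less often.

A basis as small as def2-SVP describes oxidised sulfur poorly. Outside that comparison, on the same geometries, the more reliable ωB97M-V/def2-TZVP gives gas-phase barriers of 20.0 kcal/mol for the ethyl member and 18.2 kcal/mol for the 2-furyl member.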